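The bonds to be made and broken here go by the atom labels of the reaction as drawn, `CO[C:3](=[O:7])[N-:9][N+:4]#[C:1]c1cccc(F)c1>>CO[c:3]1[o:7][c:1](-c2cccc(F)c2)[n:4][n:9]1`. The step drawn here, read from left to right, is a ring closure of an N-acyl nitrile imine to a 1,3,4-oxadiazole. The ring closes through the carbonyl oxygen of the alkoxycarbonyl group on nitrogen, not through that group's alkoxy oxygen. C1-O7 is the new bond on the product side, and the drawing shows no pair of labelled atoms parted outright. The reactant is an open chain with formal charges on two adjacent nitrogens: N9 is negative and N4 is positive. N4 is triply bonded to C1, which carries a meta-fluorophenyl group as its one further substituent. On its other side, N9 is bonded to C3, the carbonyl carbon of a methoxycarbonyl group, and O7 is the doubly bonded oxygen on that carbon. The product is a neutral five-membered ring of one oxygen, two nitrogens and two carbons, which a Kekulé form draws with two double bonds. O7 bridges C1 and C3 in this ring. In that drawing O7 has a single bond to each of C1 and C3, N9 has a double bond to C3, and N4 has a double bond to C1. The formal charges of the reactant are gone from the product. By reaction energy is meant the difference between the reactant and the product, each at its lowest located minimum; the comparison is of electronic energies in the gas phase; one set of geometries, optimised at B3LYP-D3(BJ)/def2-SVP, serves both levels. At M06-2X/def2-TZVP this step's reaction energy is -28.1 kcal/mol; at ωB97M-V/def2-TZVP it is -31.4 kcal/mol, a shift of -3.3 kcal/mol. Among the 134 steps counted for this class, the median shift is -3.3 kcal/mol and eight of ten fall between -3.6 kcal/mol and -3.1 kcal/mol; among those counted, this step lies inside that span. For a further step of this class, take 3.3 kcal/mol off the value at M06-2X/def2-TZVP, and the result estimates that step's reaction energy at ωB97M-V/def2-TZVP, with a margin of 0.3 kcal/mol, that span's farthest reach from its median; the margin is on the shift between the two levels alone, not on how accurate either level is. On this step -28.1 kcal/mol less 3.3 kcal/mol gives -31.4 kcal/mol, which is the value computed at ωB97M-V/def2-TZVP to the tenth; if the 3.3 kcal/mol is left out, the gap comes to 3.3 kcal/mol.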